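`C[CH2:9]C.C[CH:8](CO)[CH:2]=O`

Two methyl groups sit on C9, and the formyl carbon C2 sits on C8, in the reaction `C[CH2:9]C.C[CH:8](CO)[CH:2]=O>>C[CH2:8]CO.C[CH:9](C)[CH:2]=O`. What changes in this step is this: a carbon-carbon bond forms, a carbon-hydrogen bond forms, a carbon-carbon bond breaks and a carbon-hydrogen bond breaks; the class of this step holds steps that start from two molecules, taken from a public data set and computed anew, that share one pattern of such changes with it. For the class it counts which bonds change and which of them share an atom, nothing else in the molecules; no member has more than 10 non-hydrogen atoms. One molecule is propane, whose central carbon C9 bears two methyl groups, the hydrogen H9 and one further hydrogen. The other molecule is an aldehyde with a three-carbon chain: its carbonyl carbon C2 bears the doubly bonded oxygen and one hydrogen and is joined to C8. C8 bears a methyl group, a hydroxymethyl group and one hydrogen. The hydroxyl oxygen stands on the carbon next to C8, and the neighbours of C9 are carbon and hydrogen alone. The hydrogen H9 changes its carbon: C9-H9 breaks and C8-H9 forms. The formyl carbon C2 changes its carbon as well: C2-C8 breaks and C9-C2 forms. The reacting atoms C2, C8, C9 and H9 make up a ring of four atoms at the saddle point. In the products, C8 bears two hydrogens between its methyl and hydroxymethyl groups, in an alcohol with an unbranched three-carbon chain, and C9 bears the formyl group, its two methyl groups and one hydrogen, in a branched aldehyde. The two barriers told here count from the separated molecules; in this class two molecules meet at the saddle point; all at B3LYP-D3(BJ)/def2-SVP, geometries and harmonic frequencies too, as ideal gases at 298.15 K and 1 atm each. Three terms lead from the electronic barrier to the free energy of activation: zero-point energy, thermal enthalpy, and minus the temperature times the entropy, each as a change. In free energy the barrier of this step reads 86.9 kcal/mol, in electronic energy 76.2 kcal/mol: they differ by the correction, +10.7 kcal/mol. By itself the entropy term is +12.1 kcal/mol: two molecules that moved freely are one unit at the saddle point, and that motion is now vibration. The class is counted over 85 steps: their median correction is +9.8 kcal/mol, and four in five of them fall between +8.4 kcal/mol and +11.1 kcal/mol; the step told here lies inside that range. With 9.8 kcal/mol added, the electronic barrier met the barrier in free energy within 1.4 kcal/mol in at least four of five counted steps; the same serves for a further step of the class. The rule's answer for this step is 86.0 kcal/mol, the calculated barrier 86.9 kcal/mol; they part by 0.9 kcal/mol: inside the margin.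

How often such an estimate holds was counted on some computed cases of the class; for further cases it may hold less often.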